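`CN(C)C(=O)[C@:1]12[CH:8]=[CH:3][C@H:5]([CH2:4][CH2:10]1)[C:11](C#N)=[C:6]2C#N`

C1 carries the dimethylamide group and C5 carries a hydrogen, while cyano groups sit on the neighbouring C6 and C11. C1 and C5 are the bridgeheads, and C4 and C10 form the two-carbon bridge that joins them. The double bonds drawn on the left are C8-C3 and C11-C6. Here is the step as drawn: `CN(C)C(=O)[C@:1]12[CH:8]=[CH:3][C@H:5]([CH2:4][CH2:10]1)[C:11](C#N)=[C:6]2C#N>>CN(C)C(=O)[c:1]1[cH:8][cH:3][cH:5][c:11](C#N)[c:6]1C#N.[CH2:4]=[CH2:10]`.

As drawn, from left to right, this step is a retro-Diels-Alder loss of an alkene from a bicyclooctadiene to an arene.

Two bonds break, C1-C10 and C5-C4, and C4 and C10 leave as ethylene. The ring through C1, C8, C3, C5, C11 and C6 stays and ends up as an arene carrying the amide and both cyano groups.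

The forecaster reasoned that forming the arene would drive the step, and it judged that the transition state would be central. The forecaster reasoned that C1 and C5 would behave differently. The forecaster argued that the bond at quaternary C1 would be the weaker and that the amide carbonyl next door should take up electron density there. It expected the cyano groups to favour an uneven path, and it expected C1-C10 to lengthen ahead of C5-C4. The forecaster concluded that the two breaks would stay coupled through a single transition state, so that the path should run in one stage and skip any diradical. The forecaster assumed that bridged systems of this type would need heating, and it thought that the cyano groups and the amide should lower the cost a little. It guessed a barrier from these two points.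

Now the calculation. Energies are given in electronic energy at B3LYP-D3(BJ)/def2-SVP in the gas phase, unless something else is named, and a barrier is counted from the minimum at the reactant end of the path. The bond orders are of Wiberg's kind, in the IAO basis.

Look at C1-C10 and C5-C4 on the climb: 26% into the stretch of the path in which the bonds change, the electronic energy at B3LYP-D3(BJ)/def2-SVP in the gas phase stands at 24.0 kcal/mol above the minimum at the reactant end of the path; C1-C10 is 1.98 Å long (bond order 0.67), C5-C4 is 1.88 Å long (0.72).

Where does the transition state lie? The transition state lies at 45% of the stretch of the path in which the bonds change. The blind forecast that the transition state would be central holds: judged by how far the bond changes have come, the transition state is central.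

For the climb to that point, the calculation finds a barrier of 29.6 kcal/mol in electronic energy above the minimum at the reactant end of the path at B3LYP-D3(BJ)/def2-SVP in the gas phase. Beside it stands a barrier of 36.2 kcal/mol in electronic energy above the minimum at the reactant end of the path at ωB97M-V/def2-TZVP//B3LYP-D3(BJ)/def2-SVP in the gas phase. The blind forecast of 38.0 kcal/mol for the barrier in electronic energy above the minimum at the reactant end of the path at B3LYP-D3(BJ)/def2-SVP in the gas phase lies 8.4 kcal/mol over the calculated value.

How do the two bridge bonds stand against each other at the transition state? At the transition state, C1-C10 and C5-C4 are about equally far along. C1-C10 is half changed at 42% of the stretch of the path in which the bonds change, and C5-C4 is half changed at 44% of that stretch. On the sequence of these two bonds, the blind forecast that C1-C10 would change before C5-C4 along the path stays open: the calculation does not settle it. The forecast that the path would run in one stage holds: along the path the bonds change in one stage.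

Then C1-C10 and C5-C4 once more: 97% into the stretch of the path in which the bonds change, the electronic energy at B3LYP-D3(BJ)/def2-SVP in the gas phase stands at 11.4 kcal/mol above the minimum at the reactant end of the path; C1-C10 is 2.60 Å long (bond order 0.05), C5-C4 is 2.63 Å long (0.05).

The point at 97% of that stretch is not the path's end: its energy stands 15.2 kcal/mol above the minimum at the product end of the path. The step shows a reaction energy in electronic energy between the minima at the two ends of the path at B3LYP-D3(BJ)/def2-SVP in the gas phase that comes to -3.8 kcal/mol.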